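Let us look at what sits on the reacting atoms in `C[C:3]#[N+:9][CH2-:2].C[C:4](C)=[CH:1]CC#N>>C[C:3]1=[N:9][CH2:2][C:4](C)(C)[C@H:1]1CC#N`. C3 carries a methyl group and is bonded to N9, and N9 is bonded to C2, a bare methylene end. N9 bears the positive formal charge and C2 the negative one. On the other molecule, C4 carries two methyl groups, and C1 carries one hydrogen and a cyanomethyl arm. Reading across the arrow, C3-C1 forms, C2-C4 forms, C3-N9 drops from a triple to a double bond, and C1-C4 drops to a single bond. The product as drawn holds a five-membered ring with one nitrogen in it.

As drawn, from left to right, this step is a 1,3-dipolar cycloaddition of a nitrile ylide to an alkene.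

What might we say before any numbers? The forecaster reasoned that the alkene was essentially neutral, so the electronic match with the dipole would be mediocre. Forming a quaternary carbon at C4 should cost something at the transition state. A small and very reactive dipole should offset part of that cost. For the overall change, the forecaster reasoned that two sigma bonds would replace pi bonding. It also expected the high-energy, charge-separated dipole to be consumed, and that should release energy.

So how high is the climb? What follows is electronic energy at ωB97M-V/def2-TZVP on geometries from B3LYP-D3(BJ)/def2-SVP in the gas phase, with each barrier counted from the separated molecules, wherever nothing else is named. The calculation gives a barrier of 7.1 kcal/mol above the separated molecules, in electronic energy at ωB97M-V/def2-TZVP//B3LYP-D3(BJ)/def2-SVP in the gas phase. The blind forecast of 12.0 kcal/mol for the barrier in electronic energy above the separated molecules at ωB97M-V/def2-TZVP//B3LYP-D3(BJ)/def2-SVP in the gas phase lies 4.9 kcal/mol over the calculated value.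

Now we walk through the kinds of energy for this one saddle point. With zero-point energy we write a barrier of 8.3 kcal/mol above the separated molecules, in electronic energy with zero-point energy at ωB97M-V/def2-TZVP//B3LYP-D3(BJ)/def2-SVP in the gas phase. The next entry on the board is a barrier of 7.6 kcal/mol above the separated molecules, in enthalpy at ωB97M-V/def2-TZVP//B3LYP-D3(BJ)/def2-SVP in the gas phase. Then comes a barrier of 21.7 kcal/mol above the separated molecules, in free energy (harmonic, 1 atm) at ωB97M-V/def2-TZVP//B3LYP-D3(BJ)/def2-SVP in the gas phase.

The treatment of low modes after Grimme gives each vibration an entropy between that of a harmonic oscillator and that of a free rotor, the closer to the rotor the softer the vibration, while zero-point energy and enthalpy stay harmonic. That treatment yields a barrier of 21.7 kcal/mol above the separated molecules, in free energy (low modes after Grimme, 1 atm) at ωB97M-V/def2-TZVP//B3LYP-D3(BJ)/def2-SVP in the gas phase. Changing the standard state brings us to a barrier of 19.8 kcal/mol above the separated molecules, in free energy (harmonic, 1 M) at ωB97M-V/def2-TZVP//B3LYP-D3(BJ)/def2-SVP in the gas phase. With the low modes treated as before, we write a barrier of 19.8 kcal/mol above the separated molecules, in free energy (low modes after Grimme, 1 M) at ωB97M-V/def2-TZVP//B3LYP-D3(BJ)/def2-SVP in the gas phase.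

Now the level of theory. Keeping the structures of the saddle point and of the minima on both sides as B3LYP-D3(BJ)/def2-SVP gave them, the barrier in electronic energy above the separated molecules in the gas phase is 3.8 kcal/mol at B3LYP-D3(BJ)/def2-SVP, 12.9 kcal/mol at B3LYP/6-31G(d), 5.3 kcal/mol at M06-2X/6-311+G(d,p) and 7.1 kcal/mol at ωB97M-V/def2-TZVP. Beside that row we write two shifts. Going from B3LYP-D3(BJ)/def2-SVP to B3LYP/6-31G(d)//B3LYP-D3(BJ)/def2-SVP, in electronic energy in the gas phase, raises the barrier, counted from the separated molecules, by 9.1 kcal/mol. Going from B3LYP-D3(BJ)/def2-SVP to M06-2X/6-311+G(d,p)//B3LYP-D3(BJ)/def2-SVP, in electronic energy in the gas phase, raises the barrier, counted from the separated molecules, by 1.5 kcal/mol.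

Where does the step lead? The step delivers a reaction energy that comes to -62.4 kcal/mol between the minima at the two ends of the path, in electronic energy at B3LYP-D3(BJ)/def2-SVP in the gas phase. The calculation also has a reaction energy that comes to -71.2 kcal/mol between the minima at the two ends of the path, in electronic energy at ωB97M-V/def2-TZVP//B3LYP-D3(BJ)/def2-SVP in the gas phase. We finish with a reaction energy that comes to -77.3 kcal/mol between the separate, relaxed molecules of the two sides, in electronic energy at ωB97M-V/def2-TZVP//B3LYP-D3(BJ)/def2-SVP in the gas phase. The blind forecast of -56.0 kcal/mol for the reaction energy in electronic energy between the separate, relaxed molecules of the two sides at ωB97M-V/def2-TZVP//B3LYP-D3(BJ)/def2-SVP in the gas phase lies 21.3 kcal/mol over the calculated value.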